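`[CH2:8]=[S+:9][O-:3].C/[CH:5]=[CH:6]\C=O>>C[C@@H:5]1[CH2:8][S:9][O:3][C@@H:6]1C=O`

`[CH2:8]=[S+:9][O-:3].CCC(=O)/[CH:6]=[CH:5]\C>>CCC(=O)[C@@H:6]1[O:3][S:9][CH2:8][C@@H:5]1C`

The pair shown is made of two reactions of a single class: from left to right as drawn, a 1,3-dipolar cycloaddition of a sulfine (a thiocarbonyl oxide) to an alkene each time.

The two structures differ at one place: C6 carries a formyl group in the formyl member and a propanoyl group in the propanoyl member, and the hydrogen on the carbonyl carbon of the formyl group stands as an ethyl group in the propanoyl group. On the left-hand side of each reaction stand two molecules. One is the same sulfine in both members: its methylene carbon C8 is double-bonded to S9, which carries a positive formal charge and is singly bonded to O3, which carries a negative one. The other is an alkene in which C5, bearing a methyl group, is double-bonded to C6, bearing the varied group. On the right-hand side of each reaction stands one neutral molecule, a ring of five atoms running C5, C8, S9, O3, C6. C8-C5 forms and O3-C6 forms, and these two new bonds close the ring. No bond breaks; C8-S9 drops to a single bond, C5-C6 drops to a single bond, and the formal charges on S9 and O3 are gone. The varied group sits directly on C6, an atom whose bonds change: on an alkene carbon on the left-hand side, on a ring carbon bonded to O3 and C5 on the right-hand side. Its carbonyl carbon is next to C6, and the hydrogen or ethyl group that tells the members apart lies one atom further off.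

Either member's reaction energy is a difference between the separate, relaxed molecules of the two sides: right-hand side less left-hand side; two reaction energies within 1.0 kcal/mol of each other are too close to call; otherwise the more negative one is named as the lower; reactants and products keep their gas-phase structures, and the solvent model is applied to these in a single-point calculation; neither the kind of energy nor the level changes: each number is an electronic reaction energy at B3LYP-D3(BJ)/def2-SVP. For the reaction energy in the gas phase the calculation returns -41.3 kcal/mol for the formyl member and -43.3 kcal/mol for the propanoyl member, so that the propanoyl member lies 2.0 kcal/mol lower. The formyl member's reaction energy in a conductor-like polarizable continuum model of acetonitrile amounts to -37.9 kcal/mol, the propanoyl member's to -40.0 kcal/mol; the difference comes to 2.1 kcal/mol, and the lower value belongs to the propanoyl member. Subtracting the formyl member's reaction energy from the propanoyl member's gives the energy of a formal exchange: the propanoyl member's reaction forwards, the formyl member's backwards. On going from the gas phase to the conductor-like model of acetonitrile the reaction energy of the formyl member shifts by +3.4 kcal/mol, the one of the propanoyl member by +3.3 kcal/mol; the difference was -2.0 kcal/mol and becomes -2.1 kcal/mol: a change of 0.1 kcal/mol. For this class the count runs over 480 pairs, which draw on 376 reactions: the median sizes are 3.4 kcal/mol for the shift of a reaction energy and 0.6 kcal/mol for the change of a difference; in eight pairs out of ten the change stays at 1.1 kcal/mol or less; 374 pairs can be ranked in the gas phase, and in the conductor-like model of acetonitrile the ranking is unchanged in 338, reversed in none and lost, as too close, in 36; that count includes this pair. If the pair is a new one of this class, take the difference as it stands in the gas phase and use that value in the conductor-like model of acetonitrile: eight pairs out of ten stay within 1.1 kcal/mol; of the 374 ranked pairs the ranking survives in 338; single reaction energies are shifted at least twice as much, 3.4 kcal/mol against 0.6 kcal/mol in the median; the accuracy of the continuum model is not what these counts test. This pair's own difference changes by 0.1 kcal/mol between the two settings, within the rule's 1.1 kcal/mol; the ranking is the same both times: the propanoyl member lies lower in the gas phase and in the conductor-like model of acetonitrile.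

How often such an estimate holds was counted on some computed cases of the class; for further cases it may hold less often.

Oxidised sulfur needs a larger basis than def2-SVP. With the geometries unchanged, a better level, ωB97M-V/def2-TZVP, gives gas-phase reaction energies of -33.6 kcal/mol for the formyl member and -35.7 kcal/mol for the propanoyl member.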